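Which bonds have to be made and broken in `Fc1ccccc1[C:9]#[N+:7][S-:1].CCO[C:5]#[CH:4]>>CCO[c:5]1[s:1][n:7][c:9](-c2ccccc2F)[cH:4]1`? Two bonds form, C9-C4 and S1-C5, and none of the drawn bonds breaks. C9-N7 and C4-C5 remain bonds between the same atoms, and each of them is drawn as a triple bond in the reactants.

What does each molecule bring? The left-hand molecule is a nitrile sulfide. Its chain runs from C9 through N7 to S1, with a formal plus charge on N7 and a formal minus charge on S1. C9 carries a phenyl ring, and a fluorine stands on the ring carbon next to the point of attachment. The right-hand molecule is ethoxyacetylene: C5 carries the ethoxy group through its oxygen, and C4 carries a hydrogen.

Which end of the chain meets which carbon? The chain has two ends, C9 and S1, and the alkyne offers two carbons, C4 and C5. The reaction as drawn joins C9 to C4 and S1 to C5. The ethoxy group therefore stands on the ring carbon bonded to sulfur in the product, and the fluorophenyl group stands on the ring carbon bonded to nitrogen.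

What ring results? The product is drawn with a five-membered ring, three of its atoms from the nitrile sulfide and two from the alkyne. Going round it, the atoms are S1, N7, C9, C4 and C5. The sulfur stays bonded to the nitrogen, C4 keeps its hydrogen, and the product is drawn with no formal charge on any atom.

Energies are electronic, at B3LYP-D3(BJ)/def2-SVP; the barrier is counted from the complex of the two partners; each number in a solvent rests on single points at the gas-phase geometries and is set against the gas phase; 0.5 kcal/mol or less counts as about the same. For this step the calculation finds a barrier of 17.0 kcal/mol in the gas phase.

In acetonitrile the conductor-like model lowers the barrier by 0.5 kcal/mol and SMD lowers it by 0.9 kcal/mol: the first counts as about the same as in the gas phase. In toluene the conductor-like model lowers the barrier by 0.1 kcal/mol and SMD lowers it by 0.4 kcal/mol: both count as about the same as in the gas phase. In the conductor-like model the barrier comes out about the same in acetonitrile and in toluene: 0.4 kcal/mol apart.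

By charge is meant the IAO charge. The labelled atoms are C9, N7 and S1 of the nitrile sulfide and C4 and C5 of the alkyne; C9-C4 and S1-C5 form at them, and C9-N7 and C4-C5 become ring bonds of the product. The labelled atoms bear about as much charge, whatever its sign, at the transition state as at the reactant end of the path. In every 100 steps computed alike whose labelled atoms bear about as much charge, signs aside, at the transition state, acetonitrile in the conductor-like model lowers the barrier in 46, raises it in 18 and leaves it about the same in 36: this step belongs to the 36 with about the same barrier; in SMD acetonitrile lowers this step's barrier.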